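`CO[C:8]1=[CH:4][C:6](=O)[C@H:5]1CC#N>>CO/[C:8]([CH:4]=[C:6]=O)=[CH:5]\CC#N`

`CO[C:8]1=[CH:4][C:6](=O)[C@H:5]1OC(C)(C)C>>CO/[C:8]([CH:4]=[C:6]=O)=[CH:5]\OC(C)(C)C`

Taken from left to right as drawn, each of the two reactions is an electrocyclic ring opening of a cyclobutenone to a vinylketene.

The single change between the two structures is the group on C5: a cyanomethyl group in the cyanomethyl member, a tert-butoxy group in the tert-butoxy member. On the left-hand side of each reaction stands a cyclobutenone, a four-membered ring of C4, C5, C6 and C8. C6 is the ring's carbonyl carbon, C4-C8 is the ring's double bond, and C5 is the saturated ring carbon, bonded to C6 and C8. On the right-hand side stands an open-chain vinylketene, with C6 as the ketene carbon that bears the oxygen and C5 at the end of the chain. The same bonds change in both members. C6-C5 breaks, and the ring is gone. C6-C4 rises to a double bond, C8-C5 rises to a double bond, and C4-C8 drops to a single bond. On the left-hand side the changed group stands directly on C5, one end of the C6-C5 bond that breaks. On the right-hand side it stands on that same atom, now one end of the C8-C5 double bond. The cyanomethyl group is bonded to C5 through its methylene carbon, the tert-butoxy group through its oxygen.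

A reaction energy is, for both members, the difference between the reactant and the product, each at its lowest located minimum, left-hand side subtracted from right-hand side; a difference of 1.0 kcal/mol or less is too close to call; above that, the lower reaction energy is the more negative or less positive one; neither the kind of energy nor the medium changes: each number is an electronic reaction energy in the gas phase; the same structures, those optimised at B3LYP-D3(BJ)/def2-SVP, are used at both levels.

The cyanomethyl member has a reaction energy of 4.7 kcal/mol at B3LYP-D3(BJ)/def2-SVP, the tert-butoxy member one of 3.6 kcal/mol; the tert-butoxy member's reaction energy is the lower of the two, by 1.1 kcal/mol.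

The cyanomethyl member's reaction energy at ωB97M-V/def2-TZVP amounts to 7.0 kcal/mol, the tert-butoxy member's to 5.7 kcal/mol; the difference comes to 1.3 kcal/mol, and the lower value belongs to the tert-butoxy member.

On paper, the tert-butoxy member's reaction forwards and the cyanomethyl member's backwards add up to an exchange, whose energy is the tert-butoxy member's reaction energy less the cyanomethyl member's.

As the level changes, the cyanomethyl member's reaction energy shifts by +2.3 kcal/mol, the tert-butoxy member's by +2.1 kcal/mol: the difference goes from -1.1 kcal/mol to -1.3 kcal/mol, a change of 0.2 kcal/mol.

For 350 counted pairs from 307 reactions of the class, the median shift of a reaction energy is 2.2 kcal/mol in size, the median change of a difference 0.8 kcal/mol; eight in ten differences change by 1.4 kcal/mol or less; a lower member is named at B3LYP-D3(BJ)/def2-SVP in 259 pairs; at ωB97M-V/def2-TZVP that member stays lower in 214, gives way in none, and the call is too close in 45; this pair was itself counted for the class.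

In the case of one more pair from this class, the difference at B3LYP-D3(BJ)/def2-SVP is kept as the estimate at ωB97M-V/def2-TZVP, with 1.4 kcal/mol either way covering eight cases out of ten; in 214 of the 259 ranked pairs the lower member stays the same; single reaction energies are shifted at least twice as much, 2.2 kcal/mol against 0.8 kcal/mol in the median; the counts compare one setting with the other and give no verdict on either level.

This pair's own difference changes by 0.2 kcal/mol between the two settings, within the rule's 1.4 kcal/mol; and the tert-butoxy member keeps the lower reaction energy from B3LYP-D3(BJ)/def2-SVP to ωB97M-V/def2-TZVP.

How often such an estimate holds was counted on some computed cases of the class; for further cases it may hold less often.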